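On seeing `CC(N)C(=O)C(C)O` beside `CC(=O)C(O)C(C)N`, the forecaster thought of a hydroxy ketone that exchanges its two oxygen functions between neighbouring carbons. The drawn structures say which atoms are involved. In the reactant `CC(N)[C:3](=[O:8])[CH:4](C)[OH:9]`, H4 sits on C4 and H9 on O9, and C3 carries the doubly bonded O8. In the product `CC(N)[CH:3]([OH:8])[C:4](C)=[O:9]`, the former H4 sits on C3 and the former H9 on O8, and the double bond stands between C4 and O9. Two bonds form, C3-H4 and O8-H9, and two bonds break, C4-H4 and O9-H9. Between the two drawings C4-O9 rises to a double bond, whereas C3-O8 drops to a single bond.

The forecaster pictured H4 as a hydride bridging the two carbons and H9 as a proton bridging the two oxygens. It reasoned that hydride and proton shifting in opposite senses would keep the separation of charge small, but it was mistaken about the direction: both move the same way, from the C4-O9 side to the C3-O8 side. The forecaster argued that the three-centre arrangement around H4 would be costly, and that the close approach of the two oxygens would add to the cost. The substituents were expected to help hardly at all, so the barrier should be large for a molecule left without a catalyst. The forecaster judged that both sides are hydroxy ketones of the same make, so that the energy change should lie close to zero. From that balance it inferred that the transition state would be central. H4 was expected to stand roughly equidistant from C3 and C4, and H9 was expected to be shared almost evenly between O8 and O9.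

The RGD1 data set reports no path followed from this saddle point at a DFT level; it assigned the saddle point to this reaction with a trained classifier. The saddle point and the energies are the set's: electronic energies at B3LYP-D3/TZVP in the gas phase, each side as the set optimised it. Ours, at B3LYP-D3(BJ)/def2-SVP on the set's geometries, are the bond orders (Wiberg, IAO basis) and the IAO charges.

At the saddle point the reacting atoms form a ring of six atoms. The hydrogen between the carbons comes up for inspection at once: the optimised structure has a C3-H4 distance of 1.30 Å at the transition state. For this forming bond, the forecast of 1.35 Å for C3-H4 is 0.05 Å longer than the calculated value and counts as a hit. Its partner, the bond to the carbon that gives H4 up, shows a C4-H4 distance of 1.54 Å. The hydrogen between the oxygens is described by an O8-H9 distance of 1.60 Å and an O9-H9 distance of 1.04 Å. The forecast of 1.20 Å for O8-H9 is 0.40 Å shorter than the calculated value.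

The bond orders describe the same picture in another measure. On the two forming bonds, the bond order of O8-H9 at the transition state, 0.20, is smaller than that of C3-H4, 0.50. On the two breaking bonds, the bond order of O9-H9 at the transition state, 0.65, is larger than that of C4-H4, 0.32. The two carbon-oxygen bonds carry a C4-O9 bond order of 1.28 at the transition state and a C3-O8 bond order of 1.34. Expressed as shares of each bond's change, C3-H4 has made 54% of its change in bond order, and C4-H4 has made 66% of its change in bond order. For the bonds to H9, O8-H9 has made 19% of its change in bond order, and O9-H9 has made 21% of its change in bond order. O9-H9 and O8-H9 are about equally far along at the transition state. On average the four forming and breaking bonds stand at 40% of their change in bond order at the transition state. Concerning the position of the saddle point between the two sides, the blind forecast that the transition state would be central holds: the transition state is central.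

The energies remain. The two isomers are separated by a reaction energy that comes to -1.9 kcal/mol. The back reaction has a reverse barrier above the product that comes to 44.7 kcal/mol. In the forward direction the calculation finds a 42.8 kcal/mol barrier above the reactant. Against this height, the blind forecast of 48.0 kcal/mol for the barrier lies 5.2 kcal/mol over the calculated value.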